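How high is the barrier of this reaction, and what margin should I keep on the next one like it?

Begin with what sits at the reacting atoms in the drawing: `Fc1ccc([C:5]#[N+:9][CH2-:7])cc1.C[C:1]#[C:8]c1ccoc1>>C[C:1]1=[C:8](c2ccoc2)[C:5](c2ccc(F)cc2)=[N:9][CH2:7]1`

The step drawn here, read from left to right, is a 1,3-dipolar cycloaddition of a nitrile ylide to an alkyne.

Take the ylide first, `Fc1ccc([C:5]#[N+:9][CH2-:7])cc1`. C5 carries a phenyl ring with a fluorine on the ring carbon opposite the point of attachment. C5 is triple-bonded to N9, which bears the formal positive charge, and N9 is joined to C7, a methylene end with the formal negative charge. The ylide therefore presents a chain of three atoms, C5, N9 and C7, with a carbon at each end.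

Now the alkyne, `C[C:1]#[C:8]c1ccoc1`. Its triple bond has a substituent at each carbon: C1 bears a methyl group, and C8 bears a furan ring, attached through a ring carbon that has no bond to the ring oxygen.

Two bonds form. C5-C8 joins the fluorophenyl-bearing end of the ylide to the furan-bearing carbon of the alkyne, and C7-C1 joins the methylene end to the methyl-bearing carbon. No bond breaks outright, and the product keeps every atom of both partners. C8-C1, a triple bond in the alkyne, is a double bond in the product, `CC1=C(c2ccoc2)C(c2ccc(F)cc2)=NC1`. The carbon-nitrogen triple bond of the ylide stands there as a double bond, and neither formal charge remains.

What is new in the product is a five-membered ring of four carbons and one nitrogen, holding two double bonds. The nitrogen bears no hydrogen and no substituent outside this ring, and the methylene carbon keeps its two hydrogens. The fluorophenyl, furan and methyl groups have no bond that changes as drawn.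

B3LYP-D3(BJ)/def2-SVP for energies, geometries and harmonic frequencies alike, ideal gases at 298.15 K and 1 atm each; in this class two molecules meet at the saddle point, and barriers count from the separated molecules.

Added here are the changes in zero-point energy and thermal enthalpy and the entropy term, which is minus the temperature times the change in entropy.

A correction of +14.9 kcal/mol leads from 7.2 kcal/mol in electronic energy to 22.1 kcal/mol in free energy.

Two molecules become one unit at the saddle point, so free motion turns into vibration: the entropy term alone comes to +14.4 kcal/mol.

31 reactions of the class are counted: their median correction is +12.4 kcal/mol, and four of five run from +11.3 kcal/mol to +13.9 kcal/mol; here it lies over that range.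

For a further reaction of the class: its electronic barrier plus 12.4 kcal/mol, margin 1.5 kcal/mol: enough in at least four of five counted reactions.

For this reaction the sum is 19.6 kcal/mol, the computed barrier 22.1 kcal/mol: a gap of 2.5 kcal/mol, outside the margin.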